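`C/[CH:2]=[CH:9]/[CH:7]=[CH2:1].C/[N:8]=[CH:3]/C1OCCO1`

We change one thing on the board: the group on C3. In one member it is 1,3-dioxolan-2-yl, in the other 4-pyridyl, and everything else stays as drawn. Let us write out the first reaction: `C/[CH:2]=[CH:9]/[CH:7]=[CH2:1].C/[N:8]=[CH:3]/C1OCCO1>>C[C@H:2]1[CH:9]=[CH:7][CH2:1][N:8](C)[C@H:3]1C1OCCO1`. The second member has the same methyl-bearing chain and takes `C/[N:8]=[CH:3]/c1ccncc1` as its partner.

Reading the labels, C2 carries a methyl group and is double-bonded to C9, and C1 is the methylene end of the chain. N8 carries its own methyl group and is double-bonded to C3. Two bonds form, C2-C3 and C1-N8, and the product has a ring of six atoms. In that ring C9-C7 rises to a double bond, while C2-C9, C7-C1 and C3-N8 each drops to a single bond. The group we changed sits directly on C3, an atom that gains a bond.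

So what do we want to know? How high is the barrier in each member? How long is each new bond at the transition state?

Energies are given in electronic energy at ωB97M-V/def2-TZVP//B3LYP-D3(BJ)/def2-SVP in the gas phase and a barrier is counted from the separated molecules, unless something else is named. Setting the two members side by side, from the 1,3-dioxolan-2-yl member to the 4-pyridyl member the barrier in electronic energy above the separated molecules at ωB97M-V/def2-TZVP//B3LYP-D3(BJ)/def2-SVP in the gas phase goes down by 1.4 kcal/mol, from 26.4 kcal/mol to 25.0 kcal/mol.

Now the saddle points. In each member the transition state is endo, with the reacting atoms in a ring of six atoms. The group stands on C3, and we start with the bond at that atom. In the optimised structures, C2-C3 at the transition state of the 1,3-dioxolan-2-yl member, 2.15 Å, is shorter than that bond at the transition state of the 4-pyridyl member, 2.44 Å. Over at N8, C1-N8 at the transition state of the 1,3-dioxolan-2-yl member, 2.11 Å, is longer than that bond at the transition state of the 4-pyridyl member, 1.89 Å.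

Next we turn to bond orders. The bond orders are of Wiberg's kind, in the IAO basis, at B3LYP-D3(BJ)/def2-SVP. How do the two new bonds compare within the 1,3-dioxolan-2-yl member? At the transition state of the 1,3-dioxolan-2-yl member, C2-C3 and C1-N8 are about equally far along. And within the 4-pyridyl member? C1-N8 is further along than C2-C3 at the transition state of the 4-pyridyl member.

How evenly do the two bonds change? The synchronicity at the transition state of the 4-pyridyl member, 0.66, is smaller than that at the transition state of the 1,3-dioxolan-2-yl member, 0.98. What about the overall progress along the path? The mean share of their change in bond order that the two forming bonds have made at the transition state of the 1,3-dioxolan-2-yl member, 40%, and that at the transition state of the 4-pyridyl member, 40%, are about the same, and the transition state is central in both members.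

Where does the step end? The reaction energy in electronic energy between the separate, relaxed molecules of the two sides at ωB97M-V/def2-TZVP//B3LYP-D3(BJ)/def2-SVP in the gas phase for the 4-pyridyl member, -29.8 kcal/mol, is higher than that for the 1,3-dioxolan-2-yl member, -32.9 kcal/mol.

A second look at the barriers uses the method of the geometry optimisation, and the barrier in electronic energy above the separated molecules at B3LYP-D3(BJ)/def2-SVP in the gas phase for the 1,3-dioxolan-2-yl member, 18.9 kcal/mol, and that for the 4-pyridyl member, 18.1 kcal/mol, are about the same.

Back to the main barriers and the distance at N8: does the C1-N8 distance at the transition state go along with the barrier here?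

In this pair the lower barrier in electronic energy above the separated molecules at ωB97M-V/def2-TZVP//B3LYP-D3(BJ)/def2-SVP in the gas phase goes with the shorter C1-N8 distance at the transition state.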